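What is on the page before any number is trusted? The drawing: `c1ccc([C:3]#[N+:4][S-:6])cc1.C[C:5]#[C:1]c1ccoc1>>C[c:5]1[s:6][n:4][c:3](-c2ccccc2)[c:1]1-c1ccoc1`.

The forecaster reasoned at once that the two new bonds should not form in step. Is that a reasonable place to begin? It depends on what the two molecules are. The step drawn here, read from left to right, is a 1,3-dipolar cycloaddition of a nitrile sulfide to an alkyne. Partner A is `[S-:6][N+:4]#[C:3]c1ccccc1`, which bears C3, N4 and S6, and partner B is `C[C:5]#[C:1]c1ccoc1`, which bears C1 and C5.

The drawing settles a few things. In partner A, C3 carries the phenyl ring and is triply bonded to N4, and N4 carries S6, which has the formal negative charge. In partner B, a triple bond joins C1, which bears the furan ring, to C5, which bears the methyl group. Two bonds form, C3-C1 and S6-C5. The product holds a new five-membered ring with sulfur and nitrogen side by side.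

Everything beyond that has to be argued, so what did the forecaster argue? It pictured sulfur as large and soft. It reasoned that C3 would be the electrophilic end of the dipole. The forecaster reasoned that the furan ring would make C1 the more nucleophilic end of the alkyne, which is probably mistaken, since an electron-rich ring donates to the far carbon, C5. On the forecaster's premise, the C3-C1 contact should then be the shorter one at the transition state. The S6-C5 contact should be considerably longer. The forecaster reasoned that the longer radius of sulfur would keep it so.

How high should the climb be? The phenyl ring on C3 should add to the barrier by keeping the dipole conjugated. The forecaster judged nitrile sulfides to be reactive dipoles. It expected a strongly exothermic closure as well, and it reasoned that both should ease the barrier. It expected an early transition state too.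

Each of those claims now needs its test, and the test needs terms. Before any energy, the conventions: the level is ωB97X-D/def2-TZVP//B3LYP-D3(BJ)/def2-SVP in the gas phase, the energies are given in electronic energy and a barrier is counted from the complex of the two partners, unless something else is named.

Is there one event here to speak of, or several? The path runs in one stage, and its saddle point has a single imaginary frequency of 383i cm-1.

What does the whole step release? The calculation arrives at a reaction energy that comes to -72.7 kcal/mol between the minima at the two ends of the path, in electronic energy at ωB97X-D/def2-TZVP//B3LYP-D3(BJ)/def2-SVP in the gas phase.

And what has to be paid on the way there? The climb comes to a barrier of 22.9 kcal/mol above the complex of the two partners, in electronic energy at ωB97X-D/def2-TZVP//B3LYP-D3(BJ)/def2-SVP in the gas phase. The blind forecast of 16.0 kcal/mol for the barrier in electronic energy above the complex of the two partners at ωB97X-D/def2-TZVP//B3LYP-D3(BJ)/def2-SVP in the gas phase was 6.9 kcal/mol too low.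

Where do the atoms stand at the top of that climb? The optimised structure has a C3-C1 distance of 2.35 Å at the transition state. The forecast of 2.27 Å for C3-C1 was 0.08 Å too short, which counts as a hit.

The sulfur contact needs the same check, and here the structure has an S6-C5 distance of 2.57 Å. The forecast of 2.50 Å for S6-C5 was 0.07 Å too short, which counts as a hit.

How long are those two bonds in the finished ring? The ring has a C3-C1 distance of 1.45 Å at the product end of the path and an S6-C5 distance of 1.73 Å.

What moves along the reaction coordinate at the saddle point? In the calculation, of the stretching of the two forming bonds in the imaginary mode, C3-C1 makes up 74%.

Which orbitals face each other across the two partners? The gap from the HOMO of partner A to the LUMO of partner B at B3LYP-D3(BJ)/def2-SVP, 5.5 eV, is larger than the gap from the HOMO of partner B to the LUMO of partner A at B3LYP-D3(BJ)/def2-SVP, 4.1 eV.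

The remaining questions need a definition of their measures: by bond order is meant the Wiberg bond order in the IAO basis, by charge the IAO charge, at B3LYP-D3(BJ)/def2-SVP.

Does charge pass between the partners on the way up? Partner A has given up 0.07 e of charge at the transition state, and partner B has taken up 0.07 e of charge at the transition state.

What remains of the old multiple bonds at the saddle point? The computed structure has C3-N4 with a bond order of 2.17 at the transition state and C1-C5 with a bond order of 2.45.

And what exists of the new ones? The same structure has C3-C1 with a bond order of 0.22 and S6-C5 with a bond order of 0.28.

How far is that along the whole change? C3-C1 has made 19% of its change in bond order, and S6-C5 has made 24% of its change in bond order. On average the two forming bonds stand at 21% of their change in bond order. The blind forecast that the transition state would be early holds: this is an early transition state.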